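The forecaster could see the drawn structures and the list of bonds that change, with no number of the calculation in view. The reaction on the page is `[H]/N=[C:5](/C)[N:6](C)O.C[CH2:4]C>>[H]/N=[C:5](/C)[CH:4](C)C.C[NH:6]O`. Partner A is `C[CH2:4]C`, which bears H4 and C4, and partner B is `[H]/N=[C:5](/C)[N:6](C)O`, which bears C5 and N6.

C4 is the middle carbon of a three-carbon chain, with two methyl groups and H4 on it. C5 carries a methyl group, a double bond to a nitrogen bearing hydrogen, and a single bond to N6. N6 carries a methyl group and a hydroxy group. Two bonds break, C4-H4 and N6-C5, and two form, C4-C5 and H4-N6. H4 has to travel from C4 to N6, and C5 has to trade N6 for C4. The four reacting atoms make up a ring of four atoms at the transition state.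

The forecaster reasoned that this would be a purely thermal swap between two saturated-type bonds. It reasoned that such a step would be strongly disfavoured, since four electrons would have to reorganise through a small arrangement with poor overlap. The forecaster thought that the two methyl groups on C4 would weaken the breaking bond somewhat and lower the cost a bit. It judged that the hydroxy group on N6 would make that nitrogen a willing leaving partner and a reasonable acceptor for H4. It thought that the nitrogen bearing hydrogen could lend some donation to C5 as N6-C5 stretched. It reasoned that the exchange should be roughly thermoneutral, and that the transition state should therefore sit near the middle of the coordinate. The forecaster pictured H4 roughly shared between C4 and N6, with N6-C5 stretched but not yet severed. It concluded with one figure for the barrier, one figure each for C4-H4 and N6-C5, and a central transition state.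

Now to the calculation, one item at a time, starting with the motion at the saddle point. The optimised structure there has a single imaginary frequency of 1351i cm-1. C4-H4 makes up 68% of the stretching of the four forming and breaking bonds in the imaginary mode, and H4-N6 makes up 31% of the stretching of the four forming and breaking bonds in the imaginary mode.

The bonds that break come next. On partner A the calculation has C4-H4 at 1.10 Å at the reactant end of the path and C4-H4 at 1.62 Å at the transition state. The forecast of 1.40 Å for C4-H4 came out 0.22 Å too short.

On partner B the structures give N6-C5 at 1.40 Å at the reactant end of the path and N6-C5 at 1.61 Å at the transition state. The forecast of 2.00 Å for N6-C5 came out 0.39 Å too long.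

The new bonds appear at C4-C5 at 2.30 Å and H4-N6 at 1.15 Å. Their finished values are C4-C5 at 1.53 Å at the product end of the path and H4-N6 at 1.02 Å.

That leaves the energy bill. The level is ωB97M-V/def2-TZVP//B3LYP-D3(BJ)/def2-SVP in the gas phase and the energies are given in electronic energy, unless something else is named; a barrier is counted from the separated molecules. The overall exchange comes with a reaction energy of 5.2 kcal/mol in electronic energy between the separate, relaxed molecules of the two sides at ωB97M-V/def2-TZVP//B3LYP-D3(BJ)/def2-SVP in the gas phase.

The first thing to check is what each partner pays to reach its shape at the saddle point. The 58.4 kcal/mol of electronic energy to distort partner A, the 26.3 kcal/mol of electronic energy to distort partner B and the electronic interaction energy of -4.5 kcal/mol between them add up to the barrier of 80.2 kcal/mol in electronic energy above the separated molecules at B3LYP-D3(BJ)/def2-SVP in the gas phase. As for the frontier orbitals, the gap from the HOMO of partner A to the LUMO of partner B at B3LYP-D3(BJ)/def2-SVP, 9.3 eV, is larger than the gap from the HOMO of partner B to the LUMO of partner A at B3LYP-D3(BJ)/def2-SVP, 7.9 eV.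

The climb comes out as a barrier in electronic energy above the separated molecules at ωB97M-V/def2-TZVP//B3LYP-D3(BJ)/def2-SVP in the gas phase that comes to 85.9 kcal/mol. The blind forecast of 82.0 kcal/mol for the barrier in electronic energy above the separated molecules at ωB97M-V/def2-TZVP//B3LYP-D3(BJ)/def2-SVP in the gas phase came out 3.9 kcal/mol too low.

For the inside of the saddle point, charges are IAO charges and bond orders are Wiberg bond orders in the IAO basis, at B3LYP-D3(BJ)/def2-SVP. The electrons themselves stay close to home: partner A has taken up 0.05 e of charge at the transition state, and partner B has given up 0.05 e of charge at the transition state. The travelling atom appears as H4 with a charge of 0.11 e at the reactant end of the path and H4 with a charge of 0.29 e at the transition state.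

Then the bonds, pair by pair. The bond order of C4-H4 at the transition state, 0.22, is smaller than that of N6-C5, 0.74, and the bond order of H4-N6 at the transition state, 0.57, is larger than that of C4-C5, 0.32. C4-H4 has made 77% of its change in bond order at the transition state, and H4-N6 has made 62% of its change in bond order. C4-C5 has made 33% of its change in bond order, and N6-C5 has made 33% of its change in bond order. On average the four forming and breaking bonds stand at 51% of their change in bond order, with a synchronicity of 0.76 at the transition state. The blind forecast that the transition state would be central holds: the saddle point is central.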